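`[H]/N=[CH:5]/[CH2:1]C`

H5-H1 forms, C1-H1 breaks and C5-H5 breaks in this step: `[H]/N=[CH:5]/[CH2:1]C>>C[CH:1]=[C:5]=N.[H][H]`. Steps of two public data sets, computed anew, with the same pattern of forming, breaking and order-changing bonds between the same elements make up its class.

The starting material, `[H]/N=[CH:5]/[CH2:1]C`, is an open-chain imine. C5 is the imine carbon: it carries H5, a double bond to nitrogen and a single bond to C1. C1 is the neighbouring carbon: it carries H1, a second hydrogen with no label, and a methyl group. The nitrogen carries one hydrogen of its own, and this hydrogen stands outside the list of bonds that change. The two hydrogens that leave sit on neighbouring carbons, H5 on C5 and H1 on C1. Nothing else is drawn on the left of the arrow: one molecule goes in, and two come out.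

C1-H1 breaks and C5-H5 breaks in the same step. H5-H1 forms, and the pair leaves as a hydrogen molecule, `[H][H]`. C1-C5 rises to a double bond. The organic product, `C[CH:1]=[C:5]=N`, is a ketenimine: C5 now bears two double bonds, one to C1 and one to nitrogen, and C1 bears the methyl group and the hydrogen that had no label. The carbon-nitrogen double bond is drawn as a double bond on both sides of the arrow, and the methyl group stays on C1. At the saddle point of this step, the reacting atoms form a ring of four atoms.

Both barriers are electronic energies in the gas phase, counted from the minimum at the reactant end of the path, on geometries from B3LYP-D3(BJ)/def2-SVP. The barrier of this step: 98.6 kcal/mol at M06-2X/def2-TZVP; 98.1 kcal/mol at ωB97M-V/def2-TZVP; the move, -0.5 kcal/mol. Among the 89 steps of its class computed alike the median move is -0.5 kcal/mol; between -2.1 kcal/mol and +0.2 kcal/mol lie eight of ten: this step lies inside that span. The class's median move, -0.5 kcal/mol, is small: what counts on a next step of this class computed alike is the allowance: the barrier at M06-2X/def2-TZVP with the median added came within 1.6 kcal/mol of the barrier at ωB97M-V/def2-TZVP in eight of ten or more of these steps. For this step too the sum came within the allowance: 98.1 kcal/mol, 0.0 kcal/mol from its barrier at ωB97M-V/def2-TZVP; taken as it is, the barrier at M06-2X/def2-TZVP misses that at ωB97M-V/def2-TZVP by 0.5 kcal/mol; this step is one of the 89 steps counted.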